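How do I read this step from its structures, and how high is its barrier?

Begin with the groups that stand on and next to the reacting atoms in `COC(OC)[CH2:3][OH:7].C/[CH:9]=[N:4]/C>>COC(OC)[CH:3]=[O:7].C[CH2:9][NH:4]C`. The step drawn here, read from left to right, is an uncatalysed transfer of two hydrogens from an alcohol to an imine.

The alcohol is `COC([CH2:3][OH:7])OC`, a chain of two carbons. C3 is its methylene carbon: it bears the hydroxyl oxygen O7, two hydrogens, one of them named H3, and the neighbouring carbon of the chain. That neighbouring carbon carries no label; it bears two methoxy groups and one hydrogen. O7 is bonded to C3 and to H7. The imine is `C/[CH:9]=[N:4]/C`. Its carbon, C9, bears a methyl group and one hydrogen. Its nitrogen, N4, bears a methyl group and no hydrogen. C9 and N4 are joined by a double bond.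

Now count the changes. Two hydrogens leave the alcohol, one from carbon and one from oxygen. H3-C3 breaks, and H3-C9 forms, which takes the hydrogen from carbon to carbon. O7-H7 breaks, and H7-N4 forms, which takes the hydrogen from oxygen to nitrogen. That makes two bonds that form and two that break. C3-O7 rises to a double bond, and C9-N4 drops to a single bond. The two methoxy groups, the carbon-carbon bond of the alcohol and the methyl groups of the imine stand outside these changes.

The products are the aldehyde `COC([CH:3]=[O:7])OC`, whose C3 now bears one hydrogen and a double bond to O7, and the secondary amine `C[CH2:9][NH:4]C`, whose N4 now bears the former H7 and whose C9 now bears the former H3.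

The geometries come from B3LYP-D3(BJ)/def2-SVP; the barriers, electronic energies in the gas phase, count from the separated molecules. The barrier of this step: 26.3 kcal/mol at B3LYP/def2-SVP; 18.9 kcal/mol at B3LYP-D3(BJ)/def2-SVP; the move, -7.4 kcal/mol. Among the 62 steps of its class computed alike the median move is -6.7 kcal/mol; between -8.2 kcal/mol and -5.8 kcal/mol lie eight of ten: this step lies inside that span. A next step of this class computed alike: its barrier at B3LYP/def2-SVP plus the class's median, give or take 1.5 kcal/mol, is what to expect at B3LYP-D3(BJ)/def2-SVP: it held in eight of ten or more of these steps. On this step itself 26.3 kcal/mol with the median added gives 19.6 kcal/mol, 0.7 kcal/mol from the 18.9 kcal/mol at B3LYP-D3(BJ)/def2-SVP: within that allowance; taken as it is, the barrier at B3LYP/def2-SVP misses that at B3LYP-D3(BJ)/def2-SVP by 7.4 kcal/mol; this step is one of the 62 steps counted. With the geometries unchanged, a better level, ωB97M-V/def2-TZVP, gives this step a barrier of 29.5 kcal/mol.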